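Exam question: trace the step `CC(C)[C@H:9]1[CH2:6][CH:3]=[N:2]1>>CC(C)/[CH:9]=[N:2]/[CH:3]=[CH2:6]` from the reactant end of its path to the product end, and state how high its barrier is and where its transition state lies.

The one bond that has to be broken is C6-C9. No bond has to be made between atoms that were unconnected. The other three changes concern atoms that stay linked. C6-C3 rises to a double bond. N2-C9 rises to a double bond. C3-N2 drops to a single bond.

The reactant is a four-membered ring with one double bond inside it and an isopropyl group on one of its saturated carbons. Going round the ring from nitrogen, N2 is double-bonded to C3, C3 is joined to C6, C6 to C9, and C9 back to N2. C3 bears one hydrogen, C6 is a methylene carbon, and C9 bears one hydrogen and the isopropyl group. In the product the same four atoms form an open chain in the order C9, N2, C3, C6, with a double bond on each side of the N2-C3 bond, and C6 is the methylene end. The step drawn here, read from left to right, is a four-electron ring opening of a 1-azetine.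

For the energies along this path, unless something else is named, an energy here is an electronic energy at B3LYP-D3(BJ)/def2-SVP in the gas phase, and a barrier is counted from the minimum at the reactant end of the path. For the bonds, bond orders are Wiberg bond orders in the IAO basis.

The bond to watch is C6-C9, the ring bond between the methylene carbon and the carbon that bears the isopropyl group. In the calculation, 26% into the stretch of the path in which the bonds change, the electronic energy at B3LYP-D3(BJ)/def2-SVP in the gas phase stands at 29.2 kcal/mol above the minimum at the reactant end of the path; C6-C9 is 2.01 Å long (bond order 0.74).

Where does the transition state lie? The transition state lies at 37% of the stretch of the path in which the bonds change. Judged by how far the bond changes have come, the transition state is central.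

How high is the barrier of this step? The calculation gives a barrier of 31.7 kcal/mol in electronic energy above the minimum at the reactant end of the path at B3LYP-D3(BJ)/def2-SVP in the gas phase. Beside it stands a barrier of 34.3 kcal/mol in electronic energy above the minimum at the reactant end of the path at ωB97M-V/def2-TZVP//B3LYP-D3(BJ)/def2-SVP in the gas phase.

At what point of the path has C6-C9 gone through the middle of its change? C6-C9 is half changed at 41% of the stretch of the path in which the bonds change.

How many stages does the path have? The path has a single stage.

C6-C9 is the bond to return to. Then, 95% into the stretch of the path in which the bonds change, the electronic energy at B3LYP-D3(BJ)/def2-SVP in the gas phase stands at 9.3 kcal/mol above the minimum at the reactant end of the path; C6-C9 is 2.55 Å long (bond order 0.12). At 95% of that stretch the path is not yet at its end: the energy there lies 17.1 kcal/mol above the minimum at the product end of the path. In the calculation the step has a -7.8 kcal/mol reaction energy in electronic energy between the minima at the two ends of the path at B3LYP-D3(BJ)/def2-SVP in the gas phase.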